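`C[C:2]([N+](=O)[O-])=[CH2:8].FC(F)(F)[C:9](=[O:4])[O:1][OH:6]`

What does the exchange of one methyl group on C2 for a nitro group do to the transfer of oxygen from `[O:4]=[C:9]([O:1][OH:6])C(F)(F)F` to the alkene, and what differs at the transition state?

In `[CH2:8]=[C:2](C)[N+](=O)[O-]` the double bond joins C2 to the methylene end C8, and C2 carries one methyl group and one nitro group. In `[CH2:8]=[C:2](C)C` the double bond is the same, and C2 carries two methyl groups. The changed group sits directly on C2, an atom that gains a bond in the reaction, and C8 stands next to that atom. The peroxy acid is the same in both members: O6 is bonded to O1 and H6, O1 to the carbonyl carbon C9, and C9 to the carbonyl oxygen O4 and a trifluoromethyl group. Three bonds form, C8-O6, C2-O6 and H6-O4, and two break, O6-H6 and O6-O1, giving `C[C@]1([N+](=O)[O-])CO1` or `CC1(C)CO1` beside the acid `O=C(O)C(F)(F)F`.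

The forecaster reasoned that the peroxy acid would act as an electrophile. It reasoned that the rate would depend on the nucleophilic power of the double bond. The forecaster expected the nitro group to drain electron density from that bond by conjugation and induction. Two methyl groups on C2 should stabilise a partial positive charge developing there. The positively polarised nitrogen of the nitro group should destabilise that charge. The forecaster concluded that the methyl member would have the lower barrier, and it guessed the size of the gap as well.

Unless something else is named, an energy here is an electronic energy at ωB97M-V/def2-TZVP on geometries from B3LYP-D3(BJ)/def2-SVP in the gas phase, and a barrier is counted from the separated molecules. On the direction of the effect, the blind forecast that the methyl member would have the lower barrier holds: the barrier in electronic energy above the separated molecules at ωB97M-V/def2-TZVP//B3LYP-D3(BJ)/def2-SVP in the gas phase for the nitro member, 24.9 kcal/mol, is higher than that for the methyl member, 14.7 kcal/mol. The blind forecast of 10.0 kcal/mol for the gap by which the methyl member would lie below the other, both barriers taken in electronic energy above the separated molecules at ωB97M-V/def2-TZVP//B3LYP-D3(BJ)/def2-SVP in the gas phase, came out 0.2 kcal/mol too small, which counts as a hit. With the nitro group in place of the methyl group on C2, the barrier in electronic energy above the separated molecules at ωB97M-V/def2-TZVP//B3LYP-D3(BJ)/def2-SVP in the gas phase of the nitro member lies 10.2 kcal/mol above that of the methyl member.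

Next come the two transition states, taken bond by bond. For them, by bond order is meant the Wiberg bond order in the IAO basis, by charge the IAO charge, at B3LYP-D3(BJ)/def2-SVP. The transition state is early in both members.

The changed group stands on C2. The bond to ask about is C2-O6. For the nitro member the calculation places it against the other new carbon-oxygen bond: at the transition state of the nitro member, C8-O6 is further along than C2-O6. The peroxide bond stands beside both: O6-O1 is further along than C2-O6 at the transition state of the nitro member, and at the transition state of the nitro member, O6-O1 and C8-O6 are about equally far along. Now the bonds to H6. At the transition state of the nitro member, O6-H6 is less advanced than C2-O6, and C8-O6 is further along than H6-O4 at the transition state of the nitro member. O6-O1 is further along than H6-O4 at the transition state of the nitro member.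

The methyl member comes next, with the bonds at its oxygen O6. C2-O6 is further along than O6-H6 at the transition state of the methyl member, and C8-O6 is further along than O6-H6 at the transition state of the methyl member. For the peroxide bond of this member, at the transition state of the methyl member, O6-O1 is further along than O6-H6, and O6-O1 is further along than H6-O4 at the transition state of the methyl member.

Set side by side, the two members differ in overall progress: the mean share of their change in bond order that the several forming and breaking bonds have made at the transition state of the nitro member, 28%, is larger than that at the transition state of the methyl member, 22%. The two members are about the same in the charge on C2, the charge on O6, the charge on H6, the charge on O1, the charge on O4 and the synchronicity, all at the transition state. The end of the step is the next point to compare: the reaction energy in electronic energy between the separate, relaxed molecules of the two sides at ωB97M-V/def2-TZVP//B3LYP-D3(BJ)/def2-SVP in the gas phase for the nitro member, -52.8 kcal/mol, is higher than that for the methyl member, -54.4 kcal/mol.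

One atom is left to look at: the methylene carbon C8, next to the changed carbon. The charge on C8 at the transition state of the methyl member, -0.22 e, is more negative than that at the transition state of the nitro member, -0.15 e.

Does the charge on C8 go along with the barrier here?

In this pair the lower barrier in electronic energy above the separated molecules at ωB97M-V/def2-TZVP//B3LYP-D3(BJ)/def2-SVP in the gas phase goes with the more negative charge on C8 at the transition state.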